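What sits at the reacting atoms? In `CC(C)Oc1ccc[n:2]c1`, N2 is the ring nitrogen of a pyridine, and its two ring neighbours are carbons that each carry a hydrogen. One of these neighbours is bonded to the ring carbon bearing the isopropoxy group. N2 itself carries no substituent and no formal charge.

What does the second molecule bring? In `C[C:4](=[O:5])[O:3][OH:1]`, O1 and O3 are joined in a peroxide link. O1 carries H1, and O3 is bonded to C4. C4 bears a methyl group and a double bond to O5.

How does the step stand as drawn? The reaction runs `CC(C)Oc1ccc[n:2]c1.C[C:4](=[O:5])[O:3][OH:1]>>CC(C)Oc1ccc[n+:2]([O-:1])c1.C[C:4]([OH:5])=[O:3]`.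

The step drawn here, read from left to right, is an oxidation of a pyridine at nitrogen to its N-oxide by a peracid.

Which bonds change? O1 passes from O3 to N2: O1-O3 breaks and N2-O1 forms. H1 passes from O1 to O5: O1-H1 breaks and H1-O5 forms. At C4, in the same step, C4-O5 drops to a single bond and O3-C4 rises to a double bond.

What is new in the products? In `CC(C)Oc1ccc[n+:2]([O-:1])c1`, N2 bears a formal positive charge and O1, bonded to N2 alone, a formal negative charge. The second product, `C[C:4](=[O:3])[OH:5]`, is a carboxylic acid with O5 as its hydroxyl oxygen.

Barriers from the separated molecules, in electronic energy, in the gas phase, on geometries optimised at B3LYP-D3(BJ)/def2-SVP.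

-3.8 kcal/mol: by so much this step's barrier moves from M06-2X/def2-TZVP, 25.3 kcal/mol, to ωB97M-V/def2-TZVP, 21.5 kcal/mol.

The median move among 58 steps of its class computed alike is -3.8 kcal/mol; eight of ten moves range from -4.0 kcal/mol to -3.6 kcal/mol: this step lies inside that span.

What carries over to a next step computed alike is the barrier at M06-2X/def2-TZVP plus the class's median, with an allowance of 0.2 kcal/mol, as an estimate of the barrier at ωB97M-V/def2-TZVP: no fewer than eight of ten counted steps lay within the allowance.

The bare distance between this step's two barriers is 3.8 kcal/mol; the sum with the median is 21.5 kcal/mol, 0.0 kcal/mol the distance left: within the allowance.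

This step belongs to the 58 steps counted.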